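How does this step rearrange its atoms, and what margin do I keep when I carry its barrier over to a further step of the same kind?

Start with what the drawing shows, the groups on and next to the reacting atoms: `[H]/N=[C:8](\N)[CH2:3]/[N:6]=[N:7]/C>>[H]/N=[C:8](N)/[N+:6](=[N:7]\C)[CH2-:3]`. The steps of one class all share one pattern of changing bonds between the same elements; in this step a carbon-nitrogen bond forms and a carbon-carbon bond breaks; the members are steps that start from one molecule, taken from two public data sets and computed anew. Of a structure only the changing bonds, and which of them have an atom in common, decide on membership; 10 non-hydrogen atoms is the largest member's size.

The reactant is one open chain. C8 carries an imine nitrogen with its hydrogen and an amino group, and its third neighbour is C3. C3 is a methylene group that links C8 to N6. N6 is double-bonded to N7, and N7 carries a methyl group. C8, with its imine nitrogen and amino group, passes from C3 to N6: C3-C8 breaks and C8-N6 forms in the same step. At the saddle point three of the four labelled atoms, C3, C8 and N6, form a ring, and N7 lies outside it. The product bears formal charges that the reactant lacks: N6, now bonded to C8, C3 and N7, is positive, and C3, now a methylene end, is negative.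

B3LYP-D3(BJ)/def2-SVP, gas phase, for energies, geometries and harmonic frequencies alike; in this class one molecule passes through the saddle point, and both barriers count from the minimum at the reactant end of the path. Zero-point energy is what a molecule's vibrations keep at absolute zero; a barrier takes in its change from starting point to saddle point. This step's barrier is 66.1 kcal/mol in electronic energy and 63.7 kcal/mol with zero-point energy: a correction of -2.4 kcal/mol. 250 steps of the class are counted: their median correction is -2.1 kcal/mol, and four of five run from -3.1 kcal/mol to -1.7 kcal/mol; this step's correction lies inside that range. For a further step of the class: its electronic barrier less 2.1 kcal/mol, margin 1.0 kcal/mol: enough in at least four of five counted steps. Tried on this step: 66.1 kcal/mol with 2.1 kcal/mol taken off comes to 64.0 kcal/mol; the calculation gives 63.7 kcal/mol: 0.3 kcal/mol off, inside the margin.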